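What sits on the reacting atoms? The step as drawn is `Cl[C:5]1=[CH:6]C[CH:8]=[CH:3]1.C/[N:9]=[CH:1]/c1ccoc1>>C[N:9]1[C@@H:8]2C[C@@H:6]([C:5](Cl)=[CH:3]2)[C@@H:1]1c1ccoc1`. In `Cl[C:5]1=[CH:6]C[CH:8]=[CH:3]1` chlorine stands on C5, the neighbour of C6, and a methylene group links C6 to C8 in a five-membered ring. In `C/[N:9]=[CH:1]/c1ccoc1` a methyl group stands on N9 and a furan ring on C1. As drawn, from left to right, this step is a hetero-Diels-Alder reaction of a diene with a heterodienophile. Two bonds form, C6-C1 and C8-N9. C5-C3 rises to a double bond, C6-C5 drops to a single bond, C3-C8 drops to a single bond and C1-N9 drops to a single bond.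

Before any energy, what has to be known? The level at which the structures were found. The saddle point and the minima on both sides were optimised at B3LYP-D3(BJ)/def2-SVP, and every other level here is a single point on those geometries. At that saddle point the reacting atoms form a ring of six atoms, and the shape is exo. The level is B3LYP-D3(BJ)/def2-SVP in the gas phase, the energies are given in electronic energy and a barrier is counted from the separated molecules, unless something else is named.

What does B3LYP-D3(BJ)/6-31G(d) do to the barrier? Set against B3LYP-D3(BJ)/def2-SVP, B3LYP-D3(BJ)/6-31G(d)//B3LYP-D3(BJ)/def2-SVP moves the barrier, counted from the separated molecules, by 0.1 kcal/mol: the two values count as about the same; both barriers are in electronic energy in the gas phase. The next check is another basis set: what does B3LYP-D3(BJ)/def2-TZVP do? Set against B3LYP-D3(BJ)/def2-SVP, B3LYP-D3(BJ)/def2-TZVP//B3LYP-D3(BJ)/def2-SVP raises the barrier, counted from the separated molecules, by 4.9 kcal/mol; both barriers are in electronic energy in the gas phase. A shift gives a difference and leaves the heights open. How high is the barrier itself at each level? The barrier in electronic energy above the separated molecules in the gas phase, always with the saddle point and the minima on both sides as optimised at B3LYP-D3(BJ)/def2-SVP, comes to 18.1 kcal/mol at B3LYP-D3(BJ)/def2-SVP, 18.0 kcal/mol at B3LYP-D3(BJ)/6-31G(d) and 23.0 kcal/mol at B3LYP-D3(BJ)/def2-TZVP.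

One question remains: how much energy separates the two sides of the step? The calculation puts the step at a reaction energy of -15.4 kcal/mol at B3LYP-D3(BJ)/def2-SVP in the gas phase, in electronic energy, between the separate, relaxed molecules of the two sides. Beside it stands a reaction energy of -14.7 kcal/mol at B3LYP-D3(BJ)/6-31G(d)//B3LYP-D3(BJ)/def2-SVP in the gas phase, in electronic energy, between the separate, relaxed molecules of the two sides. The third value is a reaction energy of -7.5 kcal/mol at B3LYP-D3(BJ)/def2-TZVP//B3LYP-D3(BJ)/def2-SVP in the gas phase, in electronic energy, between the separate, relaxed molecules of the two sides. Outside that comparison, ωB97M-V/def2-TZVP, which benchmarks usually find more accurate, gives this step a barrier of 22.9 kcal/mol and a reaction energy of -17.5 kcal/mol on the same geometries.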